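`Cl[C:8](=[CH2:3])[CH:6]=[O:5].C1C[CH:1]=[CH:2]O1>>Cl[C:8]1=[CH:6][O:5][C@H:1]2CCO[C@H:2]2[CH2:3]1`

`CC[C:8](=[CH2:3])[CH:6]=[O:5].C1C[CH:1]=[CH:2]O1>>CC[C:8]1=[CH:6][O:5][C@@H:1]2CCO[C@@H:2]2[CH2:3]1`

As drawn, from left to right, either reaction is a hetero-Diels-Alder reaction of a heterodiene with an alkene.

The one change sits on C8: the chloro member carries a chlorine atom there, and the ethyl member carries an ethyl group. Everything else in the two drawings is identical, except that the products are drawn with opposite handedness at C1 and C2; the hand is arbitrary, as each reaction gives both mirror images of its product. One molecule in each member is an unsaturated aldehyde: C6 is the aldehyde carbon, double-bonded to O5, and its neighbour C8 is double-bonded to the methylene carbon C3. The chain O5, C6, C8, C3 is the heterodiene. The other molecule is a dihydrofuran, a five-membered ring of four carbons and one oxygen, with its alkene between C1 and C2; C2 is the alkene carbon bonded to the ring oxygen. Two bonds form: C3-C2 and O5-C1. No single bond breaks. C3-C8 drops to a single bond, C6-O5 drops to a single bond, C2-C1 drops to a single bond, and C8-C6 rises to a double bond. C8 takes part in neither new bond, and the changed group stands on it, one atom along from C3. Each product has two fused rings: the five-membered ring of the dihydrofuran and a new six-membered ring of O5, C6, C8, C3, C2 and C1. The changed group stays on C8 in that new ring.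

Both levels use one set of geometries, optimised at B3LYP-D3(BJ)/def2-SVP; no lower barrier is named where the two lie within 1.0 kcal/mol; the numbers compared are electronic energies in the gas phase; the two barriers have the same kind of zero: the separated molecules.

At B3LYP-D3(BJ)/def2-SVP the barrier is 17.3 kcal/mol for the chloro member and 21.2 kcal/mol for the ethyl member, a gap of 3.9 kcal/mol with the chloro member as the lower.

At ωB97M-V/def2-TZVP, the chloro member has a barrier of 25.0 kcal/mol and the ethyl member one of 28.9 kcal/mol, a gap of 3.9 kcal/mol with the chloro member as the lower.

From B3LYP-D3(BJ)/def2-SVP to ωB97M-V/def2-TZVP the chloro member's barrier moves by +7.7 kcal/mol and the ethyl member's by +7.7 kcal/mol: taken as the ethyl member's barrier less the chloro member's, the gap is +3.9 kcal/mol before the change and after, the same to the tenth.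

For the 110 pairs counted in this class, which 138 reactions make up, a barrier's move has a median size of 7.1 kcal/mol, a gap's move one of 0.3 kcal/mol, and eight of ten gaps move by no more than 0.5 kcal/mol; taken over the 65 pairs whose gap is called at B3LYP-D3(BJ)/def2-SVP: the same order at ωB97M-V/def2-TZVP in 60, the other order in none, too close to call in 5; this pair is one of those counted.

As for a further pair of this class, the estimate of the gap at ωB97M-V/def2-TZVP is the gap at B3LYP-D3(BJ)/def2-SVP, to within 0.5 kcal/mol in eight cases of ten; the barriers themselves move at least twice as far: 7.1 kcal/mol in the median against 0.3 kcal/mol; the 0.5 kcal/mol comes from the spread of the gaps' moves and says nothing of the error of either level.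

This pair's own move of the gap, 0.0 kcal/mol, lies within the 0.5 kcal/mol that covers eight cases of ten; the pair's order holds: the chloro member has the lower barrier at B3LYP-D3(BJ)/def2-SVP and at ωB97M-V/def2-TZVP.

How often such an estimate holds was counted on some computed cases of the class; for further cases it may hold less often.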